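How high is the barrier of the step below, and how far does that number depend on the level of theory? In the azide `Clc1ccc([N:8]=[N+:3]=[N-:2])cc1`, N8 carries a para-chlorophenyl ring, N3 stands in the middle of the chain, and N2 is its free end. In the alkene `C[C:6](C)=[CH:4][N+](=O)[O-]`, C6 carries two methyl groups, while C4 carries the nitro group and one hydrogen. As drawn, the whole step is `Clc1ccc([N:8]=[N+:3]=[N-:2])cc1.C[C:6](C)=[CH:4][N+](=O)[O-]>>C[C:6]1(C)[N:8](c2ccc(Cl)cc2)[N:3]=[N:2][C@H:4]1[N+](=O)[O-]`. Bonds N8-C6 and N2-C4 form, and C6-C4 and N8-N3 each drop to a single bond. The product holds a ring of five atoms, three of them nitrogen and two of them carbon. The step drawn here, read from left to right, is a 1,3-dipolar cycloaddition of an azide to an alkene.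

The forecaster reasoned that the nitro group makes the alkene strongly electron-poor, so that the filled orbital of the azide would meet the empty orbital of the alkene. The forecaster thought that the chlorine on the ring should blunt the nucleophilicity of the azide a little and that the two methyl groups on C6 should push the barrier up further. The forecaster judged that two sigma bonds in place of two weaker pi bonds should make the step clearly downhill, while the two methyl groups and the lost conjugation of the nitro group should trim the gain.

Any number needs its convention: the level is ωB97M-V/def2-TZVP//B3LYP-D3(BJ)/def2-SVP in the gas phase, the energies are given in electronic energy and a barrier is counted from the separated molecules, unless something else is named. For the step as drawn, the calculation arrives at a barrier of 18.4 kcal/mol in electronic energy above the separated molecules at ωB97M-V/def2-TZVP//B3LYP-D3(BJ)/def2-SVP in the gas phase. The blind forecast of 21.0 kcal/mol for the barrier in electronic energy above the separated molecules at ωB97M-V/def2-TZVP//B3LYP-D3(BJ)/def2-SVP in the gas phase proved 2.6 kcal/mol too high.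

The same geometries can now be taken to other levels. On the geometries optimised at B3LYP-D3(BJ)/def2-SVP, the saddle point's and those of the minima on both sides, the barrier in electronic energy above the separated molecules in the gas phase comes to 13.3 kcal/mol at B3LYP-D3(BJ)/def2-SVP, 21.5 kcal/mol at M06-2X/def2-TZVP, 13.2 kcal/mol at PBE0-D3(BJ)/def2-SVP, 21.3 kcal/mol at ωB97X-D/def2-TZVP and 18.4 kcal/mol at ωB97M-V/def2-TZVP. Each comparison below starts from the level that made the geometries. From B3LYP-D3(BJ)/def2-SVP to M06-2X/def2-TZVP//B3LYP-D3(BJ)/def2-SVP the barrier, counted from the separated molecules, rises by 8.2 kcal/mol; both barriers are in electronic energy in the gas phase. Next, from B3LYP-D3(BJ)/def2-SVP to ωB97X-D/def2-TZVP//B3LYP-D3(BJ)/def2-SVP the barrier, counted from the separated molecules, rises by 8.0 kcal/mol; both barriers are in electronic energy in the gas phase. In the third comparison, from B3LYP-D3(BJ)/def2-SVP to PBE0-D3(BJ)/def2-SVP//B3LYP-D3(BJ)/def2-SVP the barrier, counted from the separated molecules, moves by 0.1 kcal/mol: the two values count as about the same; both barriers are in electronic energy in the gas phase.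

There remains the question of where the step leads. The path has a reaction energy that comes to -19.6 kcal/mol in electronic energy between the minima at the two ends of the path at ωB97M-V/def2-TZVP//B3LYP-D3(BJ)/def2-SVP in the gas phase. The geometry level gives a reaction energy that comes to -13.6 kcal/mol in electronic energy between the minima at the two ends of the path at B3LYP-D3(BJ)/def2-SVP in the gas phase. The free molecules show a reaction energy that comes to -26.4 kcal/mol in electronic energy between the separate, relaxed molecules of the two sides at ωB97M-V/def2-TZVP//B3LYP-D3(BJ)/def2-SVP in the gas phase. The blind forecast of -26.0 kcal/mol for the reaction energy in electronic energy between the separate, relaxed molecules of the two sides at ωB97M-V/def2-TZVP//B3LYP-D3(BJ)/def2-SVP in the gas phase proved 0.4 kcal/mol too high, which counts as a hit.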